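What sits on the reacting atoms, and what can a careful reader claim before any number appears? The drawing comes first: `CC[C:6](C)=[N+:3]=[N-:2].CC(C)C[C:8]#[CH:1]>>CC[C@:6]1(C)[N:3]=[N:2][C:8](CC(C)C)=[CH:1]1`. Partner A is `CC[C:6](C)=[N+:3]=[N-:2]`, which bears N2, N3 and C6, and partner B is `[CH:1]#[C:8]CC(C)C`, which bears C1 and C8. C6, the carbon end of the diazo group, carries a methyl and an ethyl group. N2, at the other end, carries no group at all. C1 is the terminal alkyne carbon with its hydrogen, and C8 carries the isobutyl group.

As drawn, from left to right, this step is a 1,3-dipolar cycloaddition of a diazo compound to an alkyne.

Two bonds have to form, C6-C1 and N2-C8. C6-N3 drops to a single bond, and C1-C8 drops from a triple to a double bond. The ring of the product, as drawn, has five atoms. The drawing stops there, and anything further about the path needs testing.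

One would expect the two alkyl groups on C6 to push electron density into the diazo group. The forecaster reasoned that the alkyl alkyne would accept that density and that C6 would be the main donor end. It reasoned that C6-C1 should therefore be further along at the transition state. It expected N2 to be the weaker donor end. C6-C1 was expected to be the shorter of the two distances there. The forecaster argued that the alkyl groups should help the barrier, and that the new quaternary centre and the unactivated alkyne should oppose them.

Those claims need checking, beginning with the geometry of the saddle point. How long are the two forming bonds there? The optimised structure has 2.23 Å for C6-C1 and 2.39 Å for N2-C8 at the transition state. The forecast of 2.25 Å for C6-C1 was 0.02 Å too long, which counts as a hit. The forecast of 2.50 Å for N2-C8 was 0.11 Å too long, which counts as a hit. For scale, the path ends with a C6-C1 distance of 1.50 Å at the product end of the path and an N2-C8 distance of 1.45 Å.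

How far has each bond come? That needs a second measure. The charges are IAO charges and the bond orders are of Wiberg's kind, in the IAO basis, at B3LYP-D3(BJ)/def2-SVP. In these terms, the bond order of C6-C1 at the transition state, 0.29, is larger than that of N2-C8, 0.22. C6-C1 stands at 29% of its change in bond order at the transition state, and N2-C8 stands at 21% of its change in bond order. On the ranking of the two new bonds: the blind forecast that C6-C1 would be further along than N2-C8 at the transition state has the numbers leaning in its favour: they put C6-C1 ahead, though not by enough on every measure for a firm call.

Where does this point lie between reactant and product? On average the two forming bonds stand at 25% of their change in bond order at the transition state, and the saddle point is early. How many stages does the path take? The path has a single stage.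

Only now is it fair to ask how high the climb is. Energies are given in electronic energy at ωB97M-V/def2-TZVP//B3LYP-D3(BJ)/def2-SVP in the gas phase and a barrier is counted from the separated molecules, unless something else is named. The climb comes out as a barrier of 11.8 kcal/mol above the separated molecules, in electronic energy at ωB97M-V/def2-TZVP//B3LYP-D3(BJ)/def2-SVP in the gas phase. The blind forecast of 18.5 kcal/mol for the barrier in electronic energy above the separated molecules at ωB97M-V/def2-TZVP//B3LYP-D3(BJ)/def2-SVP in the gas phase was 6.7 kcal/mol too high.

What does it cost to bend each partner into shape? The electronic distortion energy of partner A at B3LYP-D3(BJ)/def2-SVP in the gas phase, 14.8 kcal/mol, is larger than that of partner B, 7.9 kcal/mol. Against that cost stands an electronic interaction energy of -13.9 kcal/mol between the two distorted partners at the transition state at B3LYP-D3(BJ)/def2-SVP in the gas phase. The 14.8 kcal/mol of electronic energy to distort partner A, the 7.9 kcal/mol of electronic energy to distort partner B and the electronic interaction energy of -13.9 kcal/mol between them add up to the barrier of 8.8 kcal/mol in electronic energy above the separated molecules at B3LYP-D3(BJ)/def2-SVP in the gas phase.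

One question remains: where does the step end? It ends with a reaction energy of -59.8 kcal/mol between the separate, relaxed molecules of the two sides, in electronic energy at ωB97M-V/def2-TZVP//B3LYP-D3(BJ)/def2-SVP in the gas phase.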